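`N#Cc1ccc([C:6]2=[C:9](Cl)[CH2:3][O:2][C:5](=O)[CH2:8]2)cc1`

C8-C5 and C3-O2 are the two bonds that break in this step, and no bond forms between atoms that are apart in the reactant. C8-C6 rises to a double bond, C9-C3 rises to a double bond, O2-C5 rises to a double bond, and C6-C9 drops to a single bond. The whole change, with its labels, is `N#Cc1ccc([C:6]2=[C:9](Cl)[CH2:3][O:2][C:5](=O)[CH2:8]2)cc1>>N#Cc1ccc([C:6]([C:9](Cl)=[CH2:3])=[CH2:8])cc1.O=[C:5]=[O:2]`.

The reactant, `N#Cc1ccc(C2=C(Cl)COC(=O)C2)cc1`, is a cyclic ester with a six-membered ring that holds one carbon-carbon double bond. Its labelled form is `N#Cc1ccc([C:6]2=[C:9](Cl)[CH2:3][O:2][C:5](=O)[CH2:8]2)cc1`. Going round the ring from the carbonyl carbon C5, one meets the ring oxygen O2, the methylene carbon C3, the chlorine-bearing alkene carbon C9, the aryl-bearing alkene carbon C6 and the methylene carbon C8, which is joined back to C5. The ring has two substituents apart from the carbonyl oxygen, and they stand on the two alkene carbons: chlorine on C9 and a para-cyanophenyl group on C6. C3 and C8 each carry two hydrogens, and the carbonyl oxygen on C5 has no label of its own.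

Two molecules come out of this ring. The four carbons C8, C6, C9 and C3, joined in that order, make up the diene `[CH2:3]=[C:9](Cl)[C:6](=[CH2:8])c1ccc(C#N)cc1`, with C8 and C3 as its two methylene ends. The para-cyanophenyl group stays on C6, now an inner carbon of the diene, and the chlorine stays on C9, the neighbouring inner carbon. The benzene ring and its cyano group appear in the product as they are drawn in the reactant. C5 departs with O2 and the carbonyl oxygen as carbon dioxide, `O=C=O`.

38 reactions that we have computed ourselves make up a card of this reaction's class: each, as drawn, a retro-hetero-Diels-Alder loss of carbon dioxide from a 3,6-dihydro-2-pyranone to a diene, each with a path that joins its two ends; all of them start from a 3,6-dihydro-2-pyranone with groups at positions 4 and 5, and have an aryl or hetaryl group as their varied group; the same holds of this reaction, which is not one of them. The level is ωB97M-V/def2-TZVP//B3LYP-D3(BJ)/def2-SVP in the gas phase, the energies are electronic, and a barrier counts from the minimum at the reactant end of the path. The card's median barrier, 44.5 kcal/mol, serves as the estimate for this reaction; eight of ten of the card's barriers lie between 43.0 kcal/mol and 48.5 kcal/mol. The card's test on itself: each member is left out in turn and given the median of the others; the mean absolute error is 1.7 kcal/mol, and 71% of the estimates lie within two kcal/mol. Calculated, this reaction's barrier is 48.7 kcal/mol. Against the card's middle eight tenths this barrier lies over the span's upper end. The estimate is 4.2 kcal/mol too low; this miss is larger than the card's mean error, 1.7 kcal/mol. At the saddle point, C8-C5: between 1.70 Å and 1.78 Å in eight of ten of the card's reactions, 1.75 Å in their median, which is the estimate, 1.77 Å in the calculation, 0.02 Å apart; C3-O2: between 2.17 Å and 2.25 Å in eight of ten of the card's reactions, 2.22 Å in their median, which is the estimate, 2.18 Å in the calculation, 0.04 Å apart. By how far its bonds have changed, this is a central transition state.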